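We start at the reactant end of the path, and we take our time at the board. Here is the reaction as drawn: `C[CH:4]([CH:5]=O)[C:8](O)(O)[CH3:1]>>C[CH:4]=[C:8](O)O.O=[CH:5][CH3:1]`. Let us read the left side atom by atom. C8 carries two hydroxyl groups and the methyl carbon C1, and it is joined to C4. C4 carries a methyl group of its own and the aldehyde carbon C5. So the atoms we care about run in a chain: C1, C8, C4, C5.

Now the right side, where two molecules stand. In one of them C4 and C8 share a double bond, and C8 holds both hydroxyl groups. In the other, C5 is again an aldehyde carbon, and C1 is its methyl group.

What has to change, then? C1-C5 forms. C8-C1 breaks. C4-C5 breaks. C8-C4 rises to a double bond. At the transition state the reacting atoms C1, C5, C4 and C8 form a ring of four atoms.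

That leaves three questions on the board. Where along the path does the transition state lie? How high does it stand? And do C1-C5, C8-C1 and C4-C5 change together, or one after the other?

We fix our terms for the numbers. What follows is electronic energy at B3LYP-D3(BJ)/def2-SVP in the gas phase wherever nothing else is named, with each barrier counted from the minimum at the reactant end of the path. By bond order is meant the Wiberg bond order in the IAO basis.

Let us walk along the path and keep our eyes on three pairs of atoms: C1 and C5, C8 and C1, C4 and C5. Our first stop lies on the climb. 26% into the stretch of the path in which the bonds change, the electronic energy at B3LYP-D3(BJ)/def2-SVP in the gas phase stands at 62.3 kcal/mol above the minimum at the reactant end of the path; C1-C5 is 2.23 Å long (bond order 0.18), C8-C1 is 2.17 Å long (0.58), C4-C5 is 1.55 Å long (0.90).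

Now we look for the top of the climb. The transition state lies at 45% of the stretch of the path in which the bonds change. Judged by how far the bond changes have come, the transition state is central. The height of that saddle point comes out as a barrier of 72.6 kcal/mol in electronic energy above the minimum at the reactant end of the path at B3LYP-D3(BJ)/def2-SVP in the gas phase. Right beside it stands a barrier of 77.2 kcal/mol in electronic energy above the minimum at the reactant end of the path at ωB97M-V/def2-TZVP//B3LYP-D3(BJ)/def2-SVP in the gas phase.

What about the sequence of events among the bonds? Along the path the bonds change in one stage. We set C4-C5 against each of the other two bonds. Along the path C1-C5 changes before C4-C5. Along the path C4-C5 lags behind C8-C1.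

Now we walk on along the path and read the same three pairs of atoms again. 100% into the stretch of the path in which the bonds change, the electronic energy at B3LYP-D3(BJ)/def2-SVP in the gas phase stands at 27.8 kcal/mol above the minimum at the reactant end of the path; C1-C5 is 1.52 Å long (bond order 0.99), C8-C1 is 2.74 Å long (0.00), C4-C5 is 2.32 Å long (0.14). At 100% of that stretch the path is not yet at its end: the energy there lies 13.0 kcal/mol above the minimum at the product end of the path. The step as a whole comes with a reaction energy of 14.8 kcal/mol in electronic energy between the minima at the two ends of the path at B3LYP-D3(BJ)/def2-SVP in the gas phase.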